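`C[C:4]12C[CH:6]1[C:3](N)(N)[O:5]2`

In step 1 C4-C6 and C3-O5 break. What these two breaks leave behind can be read off the drawings. The starting molecule `CC12CC1C(N)(N)O2` holds two fused rings, one of three atoms and one of four. With labels it is written `N[C:3]1(N)[O:5][C:4]2([CH3:1])C[CH:6]21`. C4, C6 and an unlabelled methylene carbon make up the all-carbon ring; C4, C6, C3 and O5 make up the ring that holds the oxygen. C4 also carries the methyl carbon C1, and C3 carries two amino groups. C4-C6, which breaks in this step, is the bond that the two rings share. Its loss opens the all-carbon ring. C3-O5, which breaks as well, lies opposite to it in the oxygen ring. With both bonds gone, the atoms of that ring are left as two pairs, C3 with C6 and C4 with O5, and the methylene carbon alone ties one pair to the other.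

The product of this step is `CC(=O)CC=C(N)N`, with labels `N[C:3](N)=[CH:6]C[C:4](=[O:5])[CH3:1]`: an open chain with no ring at all. Between the two drawings C3-C6 rises to a double bond and C4-O5 rises to a double bond. C4 is now a carbonyl carbon that bears the methyl carbon C1 and the methylene group. C6 is an alkene carbon with one hydrogen, bonded to the methylene group on one side and to C3, with its two amino groups, on the other. No atom is added or removed; each side is one molecule.

How far have the two breaking bonds come in the one picture at the saddle point, and how much double-bond character do the other two bonds have there? At this saddle point the reacting atoms form a ring of four atoms. On the terms used from here on: charges are IAO charges and bond orders are Wiberg bond orders in the IAO basis, at B3LYP-D3(BJ)/def2-SVP on the data set's geometries. The optimised saddle point has 1.56 Å for C4-C6 and 2.22 Å for C3-O5 at the saddle point of step 1. For the two breaking bonds the calculation finds a C4-C6 bond order of 0.82 and a C3-O5 bond order of 0.22. The other two edges of the ring come out with a C3-C6 bond order of 1.00 and a C4-O5 bond order of 1.14.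

One atom, one label, from the first structure to the last: that is our bookkeeping. Among like atoms of a molecule the calculations do not say which one carries a label on.

In step 2 C1-C3 and C4-C6 form and C1-C4 breaks. In the open chain C1 is bonded to C4, while C4 and C6 are each bonded to the methylene carbon and not to one another. C4-C6 forms, and with the methylene carbon that closes a ring. C1-C4 breaks and C1-C3 forms: the methyl group stands on C4 in the reactant and on C3 in the product. C3-C6 drops to a single bond. The carbonyl group of C4 and O5 is drawn double on both sides of this step. The product `CC(N)(N)[C@H]1CC1=O` holds one ring, of three carbon atoms, and the carbonyl carbon is a member of it. With labels it reads `N[C:3](N)([C@H:6]1C[C:4]1=[O:5])[CH3:1]`. C3 is now a saturated carbon with four substituents: the two amino groups, the methyl carbon C1 and the ring carbon C6. C6 keeps its one hydrogen and is drawn as a stereocentre.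

How is the methyl carbon shared between C4 and C3 at the saddle point, and how far has the ring closure come there? At the saddle point of the second step the reacting atoms form a ring of four atoms, C1, C3, C6 and C4. Its optimised structure has 2.30 Å for C1-C3 and 1.51 Å for C4-C6 and 2.16 Å for C1-C4 at the saddle point of step 2. In bond orders the methyl carbon shows a C1-C3 bond order of 0.33 and a C1-C4 bond order of 0.33. The ring-closing bond comes with a C4-C6 bond order of 0.86, and the remaining edge of the four-atom ring with a C3-C6 bond order of 1.02.

From the first structure to the last, by the labels: C1-C3 is there at the end and was not at the start; C3-O5 and C1-C4 were there at the start and are not at the end; C4-C6 breaks and forms again on the way.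

How high does this road stand at each of its points, and which of the two climbs is the larger?

A barrier counts from the molecule before its step, optimised on its own; all energies are electronic energies, without zero-point or thermal corrections, at B3LYP-D3/TZVP in the gas phase. From the RGD1 data set come the energies, at B3LYP-D3/TZVP; from us the bond orders and charges, at B3LYP-D3(BJ)/def2-SVP on its geometries; the set tied each saddle point to its reaction by a trained classifier and reports no path followed from any of them at a DFT level. The data set lists step 1 in the opposite direction: there the side told here as the reactant is listed as the product, and the barrier told here is counted from the data set's own energies of the saddle point and of that side. The data set computed each step by itself, as a separate entry. Laying them end to end is our doing: one entry's product is the next entry's reactant, and its energies in the two entries agree within 0.05 kcal/mol. Nothing in the numbers says that a molecule would take this road. The profile in kcal/mol, heights counted from the starting molecule: step 1, a barrier of 9.7 to a saddle point at 9.7, product at -40.2; step 2, a barrier of 88.3 to a saddle point at 48.1, product at -5.4. Seen from the open-chain molecule: from the product of step 1 it is 49.9 kcal/mol back over step 1's saddle point and 88.3 kcal/mol on over step 2's: the way back is the lower one. On the height of the second saddle point: the saddle point of step 2 lies 48.1 kcal/mol above the starting molecule: the product of step 1 lies 40.2 kcal/mol below the starting molecule, and step 2's barrier of 88.3 kcal/mol comes on top of that. Of the two steps: the largest barrier, 88.3 kcal/mol, is step 2's, and no rise to a later saddle point is larger: judged by electronic energy, step 2 is the slowest step of this chain. On where this road stops: the end of this chain lies 5.4 kcal/mol below the starting molecule. As for the top of the profile, the saddle point of step 2, 48.1 kcal/mol above the starting molecule, is the highest point of this chain.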